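How far do the barrier and the reaction energy of the step `CCCc1ccc(/[N:1]=[C:6](\C)[N:7]=[N+:9]=[N-:5])cc1>>CCCc1ccc(-[n:1]2[c:6](C)[n:7][n:9][n:5]2)cc1` differ from one level of theory to the next?

On the left, N1 carries a phenyl ring with a propyl group in the para position, and a double bond joins N1 to C6. C6 also carries a methyl group and N7. N7 is the start of the azide chain N7, N9, N5, with the formal positive charge on N9 and the formal negative charge on the terminal atom N5. On the right, N1, C6, N7, N9 and N5 make up a five-membered ring, with the phenyl ring still on N1 and the methyl group still on C6. As drawn, from left to right, this step is an azide-tetrazole ring closure. N1-N5 forms and closes the ring. N1-C6 drops to a single bond, and C6-N7 gains double-bond character.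

The saddle point and the minima on both sides were optimised at B3LYP-D3(BJ)/def2-SVP, and every other level here is a single point on those geometries. Two questions are open. How high is the barrier at the geometry's own level, and what is the reaction energy? How far does the barrier shift at each of the other levels?

What follows is electronic energy at B3LYP-D3(BJ)/def2-SVP in the gas phase wherever nothing else is named, with each barrier counted from the minimum at the reactant end of the path. For this step the calculation finds a barrier in electronic energy above the minimum at the reactant end of the path at B3LYP-D3(BJ)/def2-SVP in the gas phase that comes to 13.9 kcal/mol. Between the two ends of the path, the same geometries carry a reaction energy in electronic energy between the minima at the two ends of the path at B3LYP-D3(BJ)/def2-SVP in the gas phase that comes to -12.4 kcal/mol.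

Next comes a level with another functional on the same basis set. Its single points give a barrier in electronic energy above the minimum at the reactant end of the path at ωB97X-D/def2-SVP//B3LYP-D3(BJ)/def2-SVP in the gas phase that comes to 15.4 kcal/mol. For the two ends, they give a reaction energy in electronic energy between the minima at the two ends of the path at ωB97X-D/def2-SVP//B3LYP-D3(BJ)/def2-SVP in the gas phase that comes to -17.9 kcal/mol. Going from B3LYP-D3(BJ)/def2-SVP to ωB97X-D/def2-SVP//B3LYP-D3(BJ)/def2-SVP, in electronic energy in the gas phase, raises the barrier, counted from the minimum at the reactant end of the path, by 1.5 kcal/mol.

The remaining level differs from the geometry's own in functional and in basis set. Its single points come to a barrier in electronic energy above the minimum at the reactant end of the path at ωB97M-V/def2-TZVP//B3LYP-D3(BJ)/def2-SVP in the gas phase that comes to 14.7 kcal/mol. The two ends of the path stand at a reaction energy in electronic energy between the minima at the two ends of the path at ωB97M-V/def2-TZVP//B3LYP-D3(BJ)/def2-SVP in the gas phase that comes to -18.8 kcal/mol. Going from B3LYP-D3(BJ)/def2-SVP to ωB97M-V/def2-TZVP//B3LYP-D3(BJ)/def2-SVP, in electronic energy in the gas phase, moves the barrier, counted from the minimum at the reactant end of the path, by 0.8 kcal/mol, which counts as about the same.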